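Let us start with what has to be made and broken in `C/[N:4]=[C:8](\c1cccc(C#N)c1)[N:3]=[N+:2]=[N-:1]>>C[n:4]1[c:8](-c2cccc(C#N)c2)[n:3][n:2][n:1]1`. N4-N1 is the one bond that has to form, and as drawn no bond breaks outright. Four further bonds are drawn differently at the two ends: in the reactant N4-C8 is a double bond, C8-N3 a single bond, N3-N2 a double bond and N2-N1 a double bond at the end of the azide chain, and in the product all four are aromatic ring bonds.

As drawn, from left to right, this step is an azide-tetrazole ring closure.

Let us read the reactant from the left. A methyl group stands on N4, and N4 is double-bonded to C8. C8 carries two substituents besides: an aryl ring with a cyano group in the meta position, and the azide chain, which starts at N3 and runs through N2 to its terminal atom N1. Along the chain from N4 the atoms run C8, N3, N2, N1, so a bond from N1 back to N4 closes a ring.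

The product carries a five-membered ring of four nitrogen atoms and one carbon. The methyl group stands on N4 there, and the aryl ring stands on C8. The cyano group is drawn unchanged at both ends. The step takes one molecule to one molecule, with the same atoms on both sides.

So we have some questions for the board. How high is the climb from the reactant end? Where along the path does the transition state lie? In how many stages do the bonds change? How far has N4-N1 come at the points where we stop? And where does the product end lie relative to the reactant end?

Two conventions go up beside the structures. Bond orders are Wiberg bond orders in the IAO basis. Also, what follows is electronic energy at B3LYP-D3(BJ)/def2-SVP in the gas phase wherever nothing else is named, with each barrier counted from the minimum at the reactant end of the path.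

The atoms to watch are N4 and N1, the pair that has to become bonded. We stop at the top of the climb and look at the gap between them: at 32% of the stretch of the path in which the bonds change the electronic energy at B3LYP-D3(BJ)/def2-SVP in the gas phase is 13.1 kcal/mol above the minimum at the reactant end of the path, with N4-N1 at 2.19 Å (bond order 0.32). The transition state lies at 32% of the stretch of the path in which the bonds change. Judged by how far the bond changes have come, the transition state is early.

For the height of the climb we have a barrier of 13.1 kcal/mol in electronic energy above the minimum at the reactant end of the path at B3LYP-D3(BJ)/def2-SVP in the gas phase, and beside it stands a barrier of 13.9 kcal/mol in electronic energy above the minimum at the reactant end of the path at ωB97M-V/def2-TZVP//B3LYP-D3(BJ)/def2-SVP in the gas phase.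

Now to the question of stages. Along the path the bonds change in one stage.

We stay with the new bond and ask where it reaches its midway mark. N4-N1 is half changed at 59% of the stretch of the path in which the bonds change.

Our next stop lies on the other side of the saddle point, and again we look at the pair N4 and N1: at 96% of the stretch of the path in which the bonds change the electronic energy at B3LYP-D3(BJ)/def2-SVP in the gas phase is 11.0 kcal/mol below the minimum at the reactant end of the path, with N4-N1 at 1.45 Å (bond order 1.11). At 96% of that stretch the path is not yet at its end: the energy there lies 6.7 kcal/mol above the minimum at the product end of the path. The calculation gives a reaction energy in electronic energy between the minima at the two ends of the path at B3LYP-D3(BJ)/def2-SVP in the gas phase that comes to -17.7 kcal/mol.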